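How high is the barrier of the step `CCC(=O)[C:4]1=[C:9](C)[CH2:2][O:6][C:1](=O)[CH2:3]1>>CCC(=O)[C:4]([C:9](C)=[CH2:2])=[CH2:3].O=[C:1]=[O:6]`, and how far does that height differ from one setting to another?

Start with the bonds, by their labels. Two bonds have to go: C3-C1 breaks and C2-O6 breaks. No new link between atoms appears anywhere, so everything else is a change of bond order. C3-C4 rises to a double bond, C9-C2 rises to a double bond, O6-C1 rises to a double bond, and C4-C9 drops to a single bond.

Now walk around the reactant, `CCC(=O)[C:4]1=[C:9](C)[CH2:2][O:6][C:1](=O)[CH2:3]1`, to see where those bonds sit. C1 is the carbonyl carbon of a cyclic ester, bonded to the ring oxygen O6 and to the methylene carbon C3. O6 is bonded to a second methylene carbon, C2. C2 is bonded to C9, which bears a methyl group. C9 is double-bonded to C4, which carries the propanoyl group and is bonded to C3. That makes six atoms in the ring.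

Cut the ring at the two breaking bonds and it falls into two pieces. C1, O6 and the carbonyl oxygen leave as `O=C=O`, in which both carbon-oxygen bonds are double. The other four ring atoms stay bonded in the chain C3, C4, C9, C2, and that chain is the diene `[CH2:2]=[C:9](C)[C:4](=[CH2:3])C(=O)CC`. It has a methylene group at each end, the propanoyl group on C4 and the methyl group on C9. The double bond of the ring has become the single bond in the middle of the chain, and one molecule has become two.

What does it cost to reach the saddle point between these two ends?

Each number in a solvent rests on single points at the gas-phase geometries, in electronic energy at B3LYP-D3(BJ)/def2-SVP, and is set against the gas phase; the barrier is counted from the minimum at the reactant end of the path; up to 0.5 kcal/mol counts as about the same.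

For this step the calculation finds a barrier of 42.6 kcal/mol in the gas phase.

In the conductor-like model acetonitrile lowers the barrier by 1.4 kcal/mol and toluene lowers it by 0.8 kcal/mol.

In SMD acetonitrile lowers the barrier by 1.0 kcal/mol and toluene lowers it by 0.2 kcal/mol: the second counts as about the same as in the gas phase.

Between the conductor-like model and SMD the barrier differs most for toluene: by 0.6 kcal/mol, SMD's being the higher.

Charges are IAO charges.

The labelled atoms are the ring atoms as drawn: the carbonyl carbon C1, the ring oxygen O6, the methylene carbons C2 and C3, the propanoyl-bearing C4 and the methyl-bearing C9; at them C3-C1 and C2-O6 break, C3-C4, C9-C2 and O6-C1 rise to double bonds, and C4-C9 drops to a single bond.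

The labelled atoms bear about as much charge, whatever its sign, at the transition state as at the reactant end of the path.

In every 100 steps computed alike whose labelled atoms bear about as much charge, signs aside, at the transition state, acetonitrile in the conductor-like model lowers the barrier in 51, raises it in 16 and leaves it about the same in 33: this step belongs to the 51 with the lower barrier; in SMD acetonitrile lowers this step's barrier.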